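Which bonds change in this step, and what stands next to them?

Start with the groups at the reacting atoms, and keep the drawn step in view: `COB(OC)[C@@H]1C[C@@H:1]2[C:6](=O)[O:5][C@H:7]1[CH:4]=[CH:2]2>>O=[C:6]=[O:5].COB(OC)[C@@H]1C[CH:1]=[CH:2][CH:4]=[CH:7]1`

As drawn, from left to right, this step is a retro-Diels-Alder loss of carbon dioxide from the bicyclic adduct of a 2-pyrone and an alkene.

The reactant has two bridgehead carbons, C1 and C7, each carrying one hydrogen. Three two-atom bridges join them. The lactone bridge has its carbonyl carbon C6 on C1 and its ring oxygen O5 on C7. The alkene bridge has C2 on C1 and C4 on C7. The third bridge is saturated: a methylene group stands next to C1, and the carbon next to C7 carries one hydrogen and the dimethoxyboryl group.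

The product side holds two molecules. One is carbon dioxide, built from C6, O5 and the carbonyl oxygen on C6. The other is a cyclohexadiene, whose six-membered ring consists of C1, C2, C4, C7 and the two carbons of the saturated bridge.

C1-C6 and C7-O5 break. The product side has no bond between atoms that were unbonded in the reactant. C1-C2 rises to a double bond, C4-C7 rises to a double bond, and C2-C4 drops to a single bond. O5-C6 rises to a double bond.

The geometries come from B3LYP-D3(BJ)/def2-SVP and stay the same at both levels; all energies are electronic energies in the gas phase; each reaction energy is taken between the separate, relaxed molecules of the two sides. At M06-2X/def2-TZVP this step's reaction energy is -2.6 kcal/mol; at ωB97M-V/def2-TZVP it is -0.9 kcal/mol: a shift of +1.7 kcal/mol. Within the class, over 384 counted steps, the median shift is +1.8 kcal/mol and eight of ten fall between +1.4 kcal/mol and +2.4 kcal/mol; among those counted, this step lies inside that span. For a further step in this class, the reaction energy at ωB97M-V/def2-TZVP is estimated as the one at M06-2X/def2-TZVP plus 1.8 kcal/mol, usually to within 0.6 kcal/mol, as far as that span reaches from the median; it is the shift's spread that the margin measures: how near either level comes to the true value is another matter. This step by the rule: -2.6 kcal/mol plus 1.8 kcal/mol comes to -0.8 kcal/mol, where ωB97M-V/def2-TZVP gives -0.9 kcal/mol; 0.1 kcal/mol apart, inside the margin.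

How often such an estimate holds was counted on some computed cases of the class; for further cases it may hold less often.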